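How does `c1coc(N=[C:5]=[N:2]c2ccco2)c1.[O:4]=[CH:1][OH:8]>>c1coc(/N=[C:5](/[NH:2]c2ccco2)[O:4][CH:1]=[O:8])c1` run, and how high is the barrier along the way?

Two bonds have to form, N2-H8 and C5-O4, and one has to break, O8-H8. As drawn, from left to right, this step is an addition of a carboxylic acid to a carbodiimide over a ring of six, giving the O-acylisourea.

Let us read the two partners off the drawing. In the carbodiimide `[C:5](=Nc1ccco1)=[N:2]c1ccco1`, C5 is the central carbon, joined by double bonds to N2 and to a second nitrogen, and each nitrogen carries a furan ring. The acid `[O:4]=[CH:1][OH:8]` has C1 at its centre, with O4 doubly bonded to it and O8 singly bonded, and O8 holds H8. In the labelled product `c1coc(/N=[C:5](/[NH:2]c2ccco2)[O:4][CH:1]=[O:8])c1`, O4 is joined to C5, the former H8 is bonded to N2, and the second nitrogen keeps its double bond to C5. As drawn, N2-C5 drops to a single bond, O4-C1 drops to a single bond, and C1-O8 rises to a double bond. None of the bonds in the furan rings is drawn differently on the two sides. So H8 changes its partner from O8 to N2, and C5 takes on O4 as a new neighbour.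

What the drawing leaves open is the energy of this change and the order in which the bonds move, and for that we walk along the path. What follows is electronic energy at B3LYP-D3(BJ)/def2-SVP in the gas phase, with each barrier counted from the complex of the two partners, wherever nothing else is named. The bond orders are of Wiberg's kind, in the IAO basis and the charges are IAO charges.

Take N2-H8, C5-O4 and O8-H8 at a point on the climb: once 25% of the stretch of the path in which the bonds change lies behind, the electronic energy at B3LYP-D3(BJ)/def2-SVP in the gas phase has come to 9.8 kcal/mol above the complex of the two partners; N2-H8 measures 1.59 Å (bond order 0.18), C5-O4 measures 2.27 Å (0.08), O8-H8 measures 1.01 Å (0.67).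

Where on this stretch does the transition state lie? 52% of the stretch of the path in which the bonds change lies before the transition state.

How high is that saddle point? The climb to it comes out as a barrier of 17.6 kcal/mol in electronic energy above the complex of the two partners at B3LYP-D3(BJ)/def2-SVP in the gas phase. Beside it stands a barrier of 19.8 kcal/mol in electronic energy above the complex of the two partners at ωB97M-V/def2-TZVP//B3LYP-D3(BJ)/def2-SVP in the gas phase.

How far have the bonds moved at that saddle point? The three forming and breaking bonds have made 45% of their change in bond order at the transition state, on average: by that measure (under 40% early, over 60% late) it is central; where it lies on the way, in per cent of the stretch, is another measure.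

And H8, which has to leave O8 for N2: do N2-H8 and O8-H8 change together or one after the other? Along the path N2-H8 and O8-H8 change together. At the saddle point, N2-H8 and O8-H8 are about equally far along at the transition state. Along the stretch, N2-H8 has made half of its change by 51% of the stretch of the path in which the bonds change, and O8-H8 has made half of its change by 51% of that stretch.

How far along the stretch does C5-O4 get to the middle of its change? C5-O4 has made half of its change by 62% of that stretch. Along the path the bonds change in one stage.

Now take the same three bonds on the descent: once 97% of the stretch of the path in which the bonds change lies behind, the electronic energy at B3LYP-D3(BJ)/def2-SVP in the gas phase has come to 0.7 kcal/mol above the complex of the two partners; N2-H8 measures 1.02 Å (bond order 0.79), C5-O4 measures 1.45 Å (0.87), O8-H8 measures 1.70 Å (0.09).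

From the point at 97% of that stretch the energy has 5.1 kcal/mol yet to fall to the minimum at the product end of the path. The step has a reaction energy of -4.4 kcal/mol in electronic energy between the minima at the two ends of the path at B3LYP-D3(BJ)/def2-SVP in the gas phase.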